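`C[N-:7][N+:3]#[C:6]C(F)(F)F.C[C@@H](C(F)(F)F)[CH:4]=[O:9]`

Which bonds change when the two molecules of this step combine, and what barrier does the calculation give for it?

A trifluoromethyl group sits on C6 and a methyl group on N7 of the first molecule, and C4 of the second bears a hydrogen and a carbon that carries a methyl group and a trifluoromethyl group: `C[N-:7][N+:3]#[C:6]C(F)(F)F.C[C@@H](C(F)(F)F)[CH:4]=[O:9]>>C[C@@H](C(F)(F)F)[C@@H:4]1[N:7](C)[N:3]=[C:6](C(F)(F)F)[O:9]1`. The step drawn here, read from left to right, is a 1,3-dipolar cycloaddition of a nitrile imine to a carbonyl group.

The first molecule, `C[N-:7][N+:3]#[C:6]C(F)(F)F`, is a chain of three reacting atoms, N7, N3 and C6. N7 carries the formal negative charge and N3 the formal positive charge; N7-N3 is drawn as a single bond and C6-N3 as a triple bond. C6 bears no hydrogen. The second molecule, `C[C@@H](C(F)(F)F)[CH:4]=[O:9]`, is an aldehyde: C4 is joined to O9 by a double bond. The carbon next to C4 is a stereocentre and takes no part in the bond changes; it stands with its drawn configuration in the product.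

Two bonds form between the molecules. C6-O9 joins the end of the chain with the trifluoromethyl group to the aldehyde oxygen, and N7-C4 joins the end with the methyl group to the aldehyde carbon. O9-C4 drops to a single bond. C6-N3, a triple bond in the reactant, is a double bond in the product.

The product, `C[C@H]([C@H:4]1[O:9][C:6](C(F)(F)F)=[N:3][N:7]1C)C(F)(F)F`, has a new five-membered ring of C4, N7, N3, C6 and O9, with no formal charges; C4 is a new stereocentre bearing O9, N7, a hydrogen and the side chain. At the saddle point the reacting atoms form a ring of five atoms.

Both barriers count from the separated molecules, at B3LYP-D3(BJ)/def2-SVP in the gas phase, with geometries and harmonic frequencies of that level; in this class two molecules meet at the saddle point. The energy that vibrations keep at absolute zero, the zero-point energy, differs between starting point and saddle point: that difference is added. This reaction's barrier: 2.0 kcal/mol in electronic energy, 3.2 kcal/mol with zero-point energy; the correction is +1.2 kcal/mol. Over 39 counted reactions of the class: a median of +1.4 kcal/mol, +0.8 kcal/mol to +1.9 kcal/mol for four in five. Adding 1.4 kcal/mol to the electronic barrier of each of these reactions gave the one with zero-point energy to within 0.6 kcal/mol in at least four cases in five: the margin to keep. Here: 3.4 kcal/mol by the sum, 3.2 kcal/mol by the calculation: 0.2 kcal/mol apart, inside the margin.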